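`C/[C:7](N)=[N:8]\[CH2:3]O`

Student: If I quote a barrier for this hydrogen shift, how far does the number depend on the level I name with it?

Tutor: Start with the bonds. C3-H3 breaks and N8-H3 forms, and these are the only two bonds that are made or broken as drawn. The reactant is `C/[C:7](N)=[N:8]\[CH2:3]O`. In it C3 carries a hydroxyl group and H3, and C3 is bonded directly to N8, which in turn is drawn with a double bond to C7. C7 also bears a methyl group and an amino group. H3 therefore travels from one atom to its immediate neighbour. The product is `C[C:7](=[NH2+])[NH:8][CH-:3]O`. Here N8 holds the former H3, C7-N8 has dropped to a single bond, C3 is drawn with a negative formal charge, and the positive formal charge is drawn on the former amino nitrogen, now double-bonded to C7.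

The saddle point and the minima on both sides of it were optimised at B3LYP-D3(BJ)/def2-SVP. Every other level named below is a single point on those geometries. Before any energy, the convention: unless something else is named, an energy here is an electronic energy at B3LYP-D3(BJ)/def2-SVP in the gas phase, and a barrier is counted from the minimum at the reactant end of the path.

Three questions are open. What does the dispersion term do to the barrier? What does each of the two other levels do to it? And how high is the barrier at each level?

Take the dispersion term by itself: at B3LYP-D3(BJ)/def2-SVP, in electronic energy, the D3(BJ) dispersion term moves the barrier, counted from the minimum at the reactant end of the path, by 0.1 kcal/mol, which counts as about the same. Now leave the geometry's own level: set against B3LYP-D3(BJ)/def2-SVP, M06-2X/def2-TZVP//B3LYP-D3(BJ)/def2-SVP raises the barrier, counted from the minimum at the reactant end of the path, by 4.6 kcal/mol, both in electronic energy in the gas phase. For the remaining level, set against B3LYP-D3(BJ)/def2-SVP, ωB97M-V/def2-TZVP//B3LYP-D3(BJ)/def2-SVP raises the barrier, counted from the minimum at the reactant end of the path, by 5.8 kcal/mol, both in electronic energy in the gas phase.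

With the shifts told, the barriers themselves can stand side by side in the same order of levels: with the saddle point and the minima on both sides kept as optimised at B3LYP-D3(BJ)/def2-SVP, the barrier in electronic energy above the minimum at the reactant end of the path in the gas phase comes to 80.2 kcal/mol at B3LYP-D3(BJ)/def2-SVP, 80.1 kcal/mol at B3LYP/def2-SVP, 84.8 kcal/mol at M06-2X/def2-TZVP and 86.0 kcal/mol at ωB97M-V/def2-TZVP.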